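We begin with the frontier orbitals of the two molecules on the board, in the reaction `FC(F)(F)C[C:5]#[CH:9].C[S:1][OH:8]>>C[S@:1](/[CH:9]=[CH:5]/CC(F)(F)F)=[O:8]`. Partner A is `[CH:9]#[C:5]CC(F)(F)F`, which bears C5 and C9, and partner B is `C[S:1][OH:8]`, which bears S1, H8 and O8. On the occupied side we have the HOMO of partner A at -7.9 eV at B3LYP-D3(BJ)/def2-SVP and the HOMO of partner B at -6.1 eV at B3LYP-D3(BJ)/def2-SVP. On the empty side we have the LUMO of partner A at 0.5 eV at B3LYP-D3(BJ)/def2-SVP and the LUMO of partner B at -0.1 eV at B3LYP-D3(BJ)/def2-SVP. Which pairing of filled and empty orbital lies closer? The gap from the HOMO of partner B to the LUMO of partner A at B3LYP-D3(BJ)/def2-SVP, 6.6 eV, is smaller than the gap from the HOMO of partner A to the LUMO of partner B at B3LYP-D3(BJ)/def2-SVP, 7.8 eV.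

As drawn, from left to right, this step is a syn addition of a sulfenic acid to an alkyne over five centres, giving the vinyl sulfoxide.

Now let us read the drawing atom by atom. C5 bears the methylene that leads on to the trifluoromethyl group, and C9 bears its own hydrogen. S1 bears a methyl group and O8, and O8 bears H8. In the product, C5-H8 and C9-S1 are new bonds, O8-H8 is lost, and the triple bond C5-C9 stands as a double bond, as does the single bond S1-O8. That leaves us with some open questions. How long are these three bonds at the saddle point? How far has each one come? Does the hydrogen move as a unit with anything else on the board?

The optimised saddle point has a single imaginary frequency of 479i cm-1 and shows C5-H8 at 1.52 Å and C9-S1 at 2.33 Å and O8-H8 at 1.11 Å at the transition state. To put progress on a scale, we need a definition: by bond order is meant the Wiberg bond order in the IAO basis, by charge the IAO charge, at B3LYP-D3(BJ)/def2-SVP. For the hydrogen in transit, C5-H8 has made 31% of its change in bond order at the transition state, and O8-H8 has made 32% of its change in bond order. Along the path O8-H8 and C5-H8 change together. And at sulfur? C9-S1 has made 48% of its change in bond order at the transition state, and C9-S1 is further along than C5-H8 at the transition state. Where does this place the saddle point between the two ends? On average the three forming and breaking bonds stand at 37% of their change in bond order at the transition state, and this is an early transition state. The path runs in one stage.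

What charge do the two carbon and sulfur centres carry on the way? At sulfur we set S1 with a charge of 0.33 e at the reactant end of the path beside S1 with a charge of 0.64 e at the transition state. At the carbon receiving the hydrogen we set C5 with a charge of -0.03 e at the reactant end of the path beside C5 with a charge of -0.19 e at the transition state.

Now we turn to energies. The level is ωB97M-V/def2-TZVP//B3LYP-D3(BJ)/def2-SVP in the gas phase, the energies are given in enthalpy and a barrier is counted from the complex of the two partners, unless something else is named. How high is the climb? The calculation gives a barrier of 15.6 kcal/mol at ωB97M-V/def2-TZVP//B3LYP-D3(BJ)/def2-SVP in the gas phase, in enthalpy, above the complex of the two partners. What does it cost to bend each partner into shape? The electronic distortion energy of partner B at B3LYP-D3(BJ)/def2-SVP in the gas phase, 13.2 kcal/mol, is smaller than that of partner A, 19.1 kcal/mol. In the breakdown, the 19.1 kcal/mol of electronic energy to distort partner A, the 13.2 kcal/mol of electronic energy to distort partner B and the electronic interaction energy of -24.5 kcal/mol between them add up to the barrier of 7.8 kcal/mol in electronic energy above the separated molecules at B3LYP-D3(BJ)/def2-SVP in the gas phase. And where does the step end? We arrive at `C[S@@](=O)/C=C/CC(F)(F)F`, with a reaction energy of -25.7 kcal/mol at ωB97M-V/def2-TZVP//B3LYP-D3(BJ)/def2-SVP in the gas phase, in enthalpy, between the minima at the two ends of the path.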